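`O=[S@@:6]1[CH2:2][CH:1]=[CH:9][C@H:5](c2ccc(Cl)cc2)[O:7]1`

The six-membered ring holds S6, C2, C1, C9, C5 and O7. C5 carries a para-chlorophenyl group and is bonded to O7. C2 is a methylene end bonded to S6, and S6 carries a second oxygen outside the ring. C1 and C9 share the ring's double bond. The step to be followed is `O=[S@@:6]1[CH2:2][CH:1]=[CH:9][C@H:5](c2ccc(Cl)cc2)[O:7]1>>O=[S:6]=[O:7].Clc1ccc(/[CH:5]=[CH:9]\[CH:1]=[CH2:2])cc1`.

The step drawn here, read from left to right, is a retro-hetero-Diels-Alder loss of sulfur dioxide from a sultine to a diene.

The drawing says which bonds change. C2-S6 and C5-O7 break in the same step. C2-C1 and C9-C5 each rise to a double bond, C1-C9 drops to a single bond, and O7-S6 rises to a double bond. At the transition state the reacting atoms form a ring of six atoms, exo.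

How high is the saddle point of this step? What becomes of that height as the bare electronic energy gives way to other kinds of energy? And where does the path end?

The height comes first, and it needs a convention: unless something else is named, an energy here is an electronic energy at ωB97M-V/def2-TZVP on geometries from B3LYP-D3(BJ)/def2-SVP in the gas phase, and a barrier is counted from the reactant at its lowest located minimum. On that footing the step has a barrier in electronic energy above the reactant at its lowest located minimum at ωB97M-V/def2-TZVP//B3LYP-D3(BJ)/def2-SVP in the gas phase that comes to 23.9 kcal/mol.

What does zero-point energy do to this barrier? The step now has a barrier in electronic energy with zero-point energy above the reactant at its lowest located minimum at ωB97M-V/def2-TZVP//B3LYP-D3(BJ)/def2-SVP in the gas phase that comes to 22.3 kcal/mol. The same correction can also be read at the geometry's own level: going from electronic energy to electronic energy with zero-point energy at B3LYP-D3(BJ)/def2-SVP in the gas phase lowers the barrier, counted from the reactant at its lowest located minimum, by 1.6 kcal/mol.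

Enthalpy is the next kind of energy, and the calculation assigns the step a barrier in enthalpy above the reactant at its lowest located minimum at ωB97M-V/def2-TZVP//B3LYP-D3(BJ)/def2-SVP in the gas phase that comes to 22.5 kcal/mol.

Free energy comes after that, and the step carries a barrier in free energy (harmonic, 1 atm) above the reactant at its lowest located minimum at ωB97M-V/def2-TZVP//B3LYP-D3(BJ)/def2-SVP in the gas phase that comes to 22.3 kcal/mol.

Does the treatment of the soft vibrations matter? The treatment of low modes after Grimme gives each vibration an entropy between that of a harmonic oscillator and that of a free rotor, nearer the rotor the softer the vibration, while zero-point energy and enthalpy stay harmonic. With this treatment the step has a barrier in free energy (low modes after Grimme, 1 atm) above the reactant at its lowest located minimum at ωB97M-V/def2-TZVP//B3LYP-D3(BJ)/def2-SVP in the gas phase that comes to 22.2 kcal/mol.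

What remains is the standard state. The harmonic treatment now gives a barrier in free energy (harmonic, 1 M) above the reactant at its lowest located minimum at ωB97M-V/def2-TZVP//B3LYP-D3(BJ)/def2-SVP in the gas phase that comes to 22.3 kcal/mol. The treatment after Grimme gives a barrier in free energy (low modes after Grimme, 1 M) above the reactant at its lowest located minimum at ωB97M-V/def2-TZVP//B3LYP-D3(BJ)/def2-SVP in the gas phase that comes to 22.2 kcal/mol.

Where does the step lead?

The step has a reaction energy in electronic energy between the minima at the two ends of the path at ωB97M-V/def2-TZVP//B3LYP-D3(BJ)/def2-SVP in the gas phase that comes to 3.9 kcal/mol.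

It also has a reaction energy in electronic energy between the minima at the two ends of the path at B3LYP-D3(BJ)/def2-SVP in the gas phase that comes to 5.6 kcal/mol.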